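Look at what the structures give you on the reacting atoms: `[CH:1]#[N+:8][NH-:7].C[C:6](C)=[CH2:2]>>C[C:6]1(C)[CH:1]=[N:8][NH:7][CH2:2]1`. C6 carries two methyl groups, C2 is a methylene end, and C1 and N7 bear one hydrogen each. As drawn, from left to right, this step is a 1,3-dipolar cycloaddition of a nitrile imine to an alkene. What is each molecule? `[CH:1]#[N+:8][NH-:7]` is the nitrile imine, a chain of C1, N8 and N7, with a triple bond between C1 and N8, a formal positive charge on N8 and a formal negative charge on N7. `[CH2:2]=[C:6](C)C` is isobutene, with its double bond between C6 and C2. Which bonds change? C1-C6 forms, and N7-C2 forms. C6-C2 drops to a single bond, and C1-N8 drops to a double bond. What do you get? The product is `C[C:6]1(C)[CH:1]=[N:8][NH:7][CH2:2]1`, a pyrazoline, a ring of five atoms with no formal charge, in which C6 stands between C1 and C2. Every structure stays as optimised in the gas phase; a solvent model changes the energy alone; the barriers told here are electronic energies, all at B3LYP-D3(BJ)/def2-SVP; as its zero a barrier has the separated molecules. For this step a barrier of 8.5 kcal/mol in the gas phase stands beside one of 9.8 kcal/mol in a conductor-like polarizable continuum model of toluene; that makes a shift of +1.3 kcal/mol. With 217 steps of this class counted, the same change of medium shifts the barrier by +1.2 kcal/mol in the median, and by +0.8 kcal/mol to +1.7 kcal/mol in eight of ten; this step belongs to those counted and lies within that span. Where a further step of this class comes in, the class's rule gives that step's barrier in the conductor-like model of toluene as the one in the gas phase plus 1.2 kcal/mol, plus or minus 0.5 kcal/mol (so far does the span reach from its median); such a margin leaves the continuum model's own error aside. With this step's own numbers the rule reads 8.5 kcal/mol plus 1.2 kcal/mol, or 9.7 kcal/mol; the barrier computed in the conductor-like model of toluene is 9.8 kcal/mol; the gap, 0.1 kcal/mol, lies inside the margin; had nothing been added, 1.3 kcal/mol would lie between the two.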